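I start with what sits on the reacting carbons in `C1CC1/[C:2](=[CH:7]\COC[CH:5]=[CH2:6])[CH:8]=[CH2:3]>>C1CC1[C:2]1=[CH:8][CH2:3][CH2:6][C@H:5]2COC[C@H:7]21`. A cyclopropyl ring sits on C2. C2 is double-bonded to C7 and single-bonded to C8, which carries the terminal methylene carbon C3. C7 carries a chain of carbon, oxygen and carbon that runs to C5, and C5 is double-bonded to the terminal methylene carbon C6. Two bonds form: C7-C5 and C3-C6. C2-C8 rises to a double bond. C7-C2 drops to a single bond, C8-C3 drops to a single bond, and C5-C6 drops to a single bond. The product has a five-membered ring holding the oxygen, fused to a six-membered ring. In the product, C7 and C5 are the two carbons shared by the rings, and the cyclopropyl ring still sits on C2.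

The step drawn here, read from left to right, is an intramolecular Diels-Alder reaction.

The forecaster reasoned that neither reacting unit was electronically activated. It expected a single concerted stage, with both bonds closing at once. It reasoned that the short tether would force C7 and C5 to approach first. It expected C7-C5 to change before C3-C6. The forecaster judged that the transition state would lie midway along the path. The forecaster reasoned that the barrier would be set by unactivated partners on a short ether tether with a weakly donating cyclopropyl group.

To follow the path, unless the sentence names something else, read every energy as electronic energy at B3LYP-D3(BJ)/def2-SVP in the gas phase and every barrier as measured from the minimum at the reactant end of the path. For the new bonds, by bond order is meant the Wiberg bond order in the IAO basis.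

Where does the transition state lie? The transition state comes at 48% of the stretch of the path in which the bonds change. On the position of that point, the blind forecast that the transition state would be central does not hold: judged by how far the bond changes have come at the transition state, 34% on average (under 40% early, over 60% late), the transition state is early; the per cent of the stretch says where it lies on the way, which is another measure. The bonds to watch are C7-C5 and C3-C6: the point at 49% of the stretch of the path in which the bonds change has an electronic energy at B3LYP-D3(BJ)/def2-SVP in the gas phase of 18.4 kcal/mol above the minimum at the reactant end of the path, with 2.23 Å for C7-C5 (bond order 0.33), 2.26 Å for C3-C6 (0.37).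

Do the two new bonds change one after the other? The blind forecast that C7-C5 would change before C3-C6 along the path does not hold: along the path C3-C6 and C7-C5 change together. As for the overall course, the forecast that the path would run in one stage holds: the path has a single stage.

How high is the climb? The climb comes out as a 23.1 kcal/mol barrier above the minimum at the reactant end of the path, in electronic energy at ωB97M-V/def2-TZVP//B3LYP-D3(BJ)/def2-SVP in the gas phase. On the path itself the calculation finds an 18.5 kcal/mol barrier above the minimum at the reactant end of the path, in electronic energy at B3LYP-D3(BJ)/def2-SVP in the gas phase. The blind forecast of 24.0 kcal/mol for the barrier in electronic energy above the minimum at the reactant end of the path at B3LYP-D3(BJ)/def2-SVP in the gas phase proved 5.5 kcal/mol too high.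

Then take C7-C5 and C3-C6 again: the point at 98% of the stretch of the path in which the bonds change has an electronic energy at B3LYP-D3(BJ)/def2-SVP in the gas phase of 23.4 kcal/mol below the minimum at the reactant end of the path, with 1.70 Å for C7-C5 (bond order 0.90), 1.68 Å for C3-C6 (0.95). At 98% of that stretch the path is not yet at its end: the energy there lies 14.2 kcal/mol above the minimum at the product end of the path. The calculation gives a reaction energy that comes to -37.6 kcal/mol between the minima at the two ends of the path, in electronic energy at B3LYP-D3(BJ)/def2-SVP in the gas phase.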